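`CC(=O)[C:3]#[N+:8][O-:5].C[CH:1]=[S:4]`

A ring of five atoms is where I look: C3, N8, O5, C1 and S4. Here is the step as drawn: `CC(=O)[C:3]#[N+:8][O-:5].C[CH:1]=[S:4]>>CC(=O)[C:3]1=[N:8][O:5][C@@H:1](C)[S:4]1`. I read the left side. C3 carries the acetyl group, N8 links C3 to O5, and C1 carries a methyl group and a double bond to S4. The step drawn here, read from left to right, is a 1,3-dipolar cycloaddition of a nitrile oxide to a thiocarbonyl group. Now the right side. Two new bonds close the ring: C3-S4 and O5-C1. S4-C1 drops to a single bond. C3-N8 is drawn triple on the left and double on the right.

That settles the atoms. Now the energy. How high is the climb to the saddle point? In which kind of energy do I state it? From which starting point do I count it? I fix my convention: barriers are counted from the separated molecules; unless something else is named they are given in electronic energy, in the gas phase, at ωB97M-V/def2-TZVP//B3LYP-D3(BJ)/def2-SVP. On that footing the calculation has a barrier in electronic energy above the separated molecules at ωB97M-V/def2-TZVP//B3LYP-D3(BJ)/def2-SVP in the gas phase that comes to 2.6 kcal/mol.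

I keep the separated molecules as my zero and take one term at a time. Zero-point energy is the vibrational energy that molecules keep even in their lowest state. With that term included, I have a barrier in electronic energy with zero-point energy above the separated molecules at ωB97M-V/def2-TZVP//B3LYP-D3(BJ)/def2-SVP in the gas phase that comes to 3.6 kcal/mol. Enthalpy is next, and I write down a barrier in enthalpy above the separated molecules at ωB97M-V/def2-TZVP//B3LYP-D3(BJ)/def2-SVP in the gas phase that comes to 3.1 kcal/mol. Then comes free energy, where I get a barrier in free energy (harmonic, 1 atm) above the separated molecules at ωB97M-V/def2-TZVP//B3LYP-D3(BJ)/def2-SVP in the gas phase that comes to 16.0 kcal/mol. I turn to the low modes and note a barrier in free energy (low modes after Grimme, 1 atm) above the separated molecules at ωB97M-V/def2-TZVP//B3LYP-D3(BJ)/def2-SVP in the gas phase that comes to 16.4 kcal/mol. The standard state is the last setting, so I go back to the harmonic treatment and find a barrier in free energy (harmonic, 1 M) above the separated molecules at ωB97M-V/def2-TZVP//B3LYP-D3(BJ)/def2-SVP in the gas phase that comes to 14.1 kcal/mol. Both settings changed at once give a barrier in free energy (low modes after Grimme, 1 M) above the separated molecules at ωB97M-V/def2-TZVP//B3LYP-D3(BJ)/def2-SVP in the gas phase that comes to 14.5 kcal/mol.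

Now I move the zero. The two partners also form a complex, and that is a starting point of its own. From there the calculation has a barrier in electronic energy above the complex of the two partners at ωB97M-V/def2-TZVP//B3LYP-D3(BJ)/def2-SVP in the gas phase that comes to 8.2 kcal/mol. In free energy, I take a barrier in free energy (harmonic, 1 atm) above the complex of the two partners at ωB97M-V/def2-TZVP//B3LYP-D3(BJ)/def2-SVP in the gas phase that comes to 12.1 kcal/mol.

How far apart do the two zeros lie? I check that at the geometry level. Counted from the complex of the two partners the barrier in electronic energy at B3LYP-D3(BJ)/def2-SVP in the gas phase is 7.3 kcal/mol higher than counted from the separated molecules. Keep basis-set superposition in mind: with a double-zeta basis, partners that sit close use each other's basis functions, so the complex and the saddle point both come out a few kcal/mol too low relative to the separated molecules.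

One question remains: where does the step lead? It ends at the closed ring. The geometry level gives a reaction energy of -32.4 kcal/mol in electronic energy between the minima at the two ends of the path at B3LYP-D3(BJ)/def2-SVP in the gas phase. The step has a reaction energy of -41.3 kcal/mol in electronic energy between the minima at the two ends of the path at ωB97M-V/def2-TZVP//B3LYP-D3(BJ)/def2-SVP in the gas phase.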